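`c12sc(C(NO)=O)nc1CCN(C2)Cc1c[c:5]([N:4]([C:1](/[CH:2]=[CH:3]/c2ccccc2)=[O:6])[CH:7](C)C)ccc1`

The part that moves is the C1-N4 bond, joining the carbonyl carbon to the amide nitrogen: `c12sc(C(NO)=O)nc1CCN(C2)Cc1c[c:5]([N:4]([C:1](/[CH:2]=[CH:3]/c2ccccc2)=[O:6])[CH:7](C)C)ccc1` The step is a rotation around the bond from carbon to nitrogen in an N-aryl amide. N4 carries the cinnamoyl carbonyl at C1, the isopropyl group at C7 and an aromatic ring at C5, and that ring holds, through a methylene link, a fused thiazole ring system ending in a hydroxamic acid. C7 and C5 trade places: C7 is on the side of O6 at the start, C5 at the end. The source of the coordinates and energies is a neural network potential named OrbMol v2.

The forecaster, working from the drawing alone, began from the fact that turning C1-N4 broke the donation of the nitrogen lone pair into the carbonyl. It saw that donation weakened, compared with a simple dialkyl amide, by the aryl ring on N4 competing for the lone pair, by the cinnamoyl conjugation already feeding the carbonyl, and by the isopropyl group crowding the planar start, with part of that strain released at the twisted saddle point. The gas phase gave the more polar planar form no stabilisation, and so it placed the barrier below that of ordinary amides. At the start it put the aryl ring beside the vinyl group, roughly perpendicular to the amide plane, stacked against that group and clear of the oxygen lone pairs. At the end it saw the ring near O6 and the branched isopropyl group pressing against the vinyl hydrogen on C2, and it placed the end above the start. For the saddle point it pictured a pyramidalised nitrogen and a lost partial double bond, with C1-N4 stretched and held there by the aryl group and the crowding.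

Now the numbers. Values are gas-phase electronic energy, counted from the starting minimum, unless noted. The crossing costs a 17.0 kcal/mol barrier in electronic energy. The path was traced from one initial conformer. On the barrier in electronic energy the forecaster gave 14.0 kcal/mol, which is 3.0 kcal/mol too low. With thermal terms added, this step carries a free energy barrier of 16.9 kcal/mol at 298 K (low modes treated after Grimme). The second minimum sits 4.6 kcal/mol above the first in electronic energy, leaving a barrier of 12.4 kcal/mol in electronic energy for the way back. The free energy of the step at 298 K comes to 4.4 kcal/mol. For end minus start in electronic energy the guess came to 3.0 kcal/mol, 1.6 kcal/mol too low.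

On to the geometry. C1-N4 runs from 1.38 Å through 1.44 Å in the transition structure to 1.38 Å. On the axis at the transition state the forecaster named 1.45 Å, which is 0.01 Å too long. At the saddle point the dihedral angle O6-C1-N4-C7 comes to 69°; it is about -5° at the start and about 170° at the end. At the transition state the dihedral angle O6-C1-N4-C5 comes to -67°; it is about -165° at the start and about -5° at the end. At the transition state both groups on N4 lean toward O6, one on each face of the carbonyl plane. At the saddle point the total of the bond angles around N4 comes to about 345°; it is 357° at the start and 360° at the end. Just one of the two paths over the top was calculated. A turn about C7-N4 comes with the motion. C1-O6 runs from 1.22 Å at the start to 1.21 Å in the transition structure and to 1.22 Å at the end. C1-C2 is 1.49 Å at the start, 1.48 Å in the transition state and 1.49 Å at the end, and at the transition state the twist about C1-C2 (zero when flat) comes to about 0°; it is about 10° at the start and about 15° at the end. The potential mimics ωB97M-V/def2-TZVPD.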